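`c1csc([C:9]#[N+:2][O-:7])c1.O=C/[CH:6]=[CH:8]/Cl`

The ring of atoms in which the bonds change joins C9, N2 and O7 of one molecule to C6 and C8 of the other in `c1csc([C:9]#[N+:2][O-:7])c1.O=C/[CH:6]=[CH:8]/Cl>>O=C[C@H:6]1[C:9](c2cccs2)=[N:2][O:7][C@@H:8]1Cl`. At the saddle point these reacting atoms form a ring of five atoms. The step drawn here, read from left to right, is a 1,3-dipolar cycloaddition of a nitrile oxide to an alkene. C9 carries the sulfur-containing ring and bonds to C6, the alkene carbon that bears the aldehyde group. O7 bonds to C8, the alkene carbon that bears the chlorine. So two bonds form, C9-C6 and O7-C8. C6-C8 drops to a single bond, and C9-N2 is drawn triple on the left and double on the right. At the saddle point the non-reacting carbonyl group on C6 is s-trans, its oxygen on the side of its bond to C6 away from the double bond C6-C8. The saddle point and the minima on both sides were optimised at B3LYP-D3(BJ)/def2-SVP in gas phase, and every other level below is a single point on those structures.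

How high is the barrier to this ring closure, what energy does the step release, and how far do these numbers differ from level to level? Unless the sentence names something else, read every energy as electronic energy at B3LYP-D3(BJ)/def2-SVP in the gas phase and every barrier as measured from the separated molecules. At the level of the geometry, the calculation arrives at a barrier of 6.8 kcal/mol in electronic energy above the separated molecules at B3LYP-D3(BJ)/def2-SVP in the gas phase. The step as a whole comes out as a -40.6 kcal/mol reaction energy in electronic energy between the separate, relaxed molecules of the two sides at B3LYP-D3(BJ)/def2-SVP in the gas phase.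

The first single point to consider carries no dispersion term. It returns a barrier of 15.1 kcal/mol in electronic energy above the separated molecules at B3LYP/def2-SVP//B3LYP-D3(BJ)/def2-SVP in the gas phase, beside a -32.6 kcal/mol reaction energy in electronic energy between the separate, relaxed molecules of the two sides at B3LYP/def2-SVP//B3LYP-D3(BJ)/def2-SVP in the gas phase. What does the dispersion term do to the barrier on these structures? At B3LYP-D3(BJ)/def2-SVP, in electronic energy, the D3(BJ) dispersion term lowers the barrier, counted from the separated molecules, by 8.3 kcal/mol.

The next single point changes the basis set. Its result is a barrier of 9.9 kcal/mol in electronic energy above the separated molecules at B3LYP-D3(BJ)/def2-TZVP//B3LYP-D3(BJ)/def2-SVP in the gas phase, beside a -36.4 kcal/mol reaction energy in electronic energy between the separate, relaxed molecules of the two sides at B3LYP-D3(BJ)/def2-TZVP//B3LYP-D3(BJ)/def2-SVP in the gas phase. Set against B3LYP-D3(BJ)/def2-SVP, B3LYP-D3(BJ)/def2-TZVP//B3LYP-D3(BJ)/def2-SVP raises the barrier, counted from the separated molecules, by 3.1 kcal/mol; both barriers are in electronic energy in the gas phase.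

A second functional comes next, first with the basis set of the geometry's own level. This single point yields a barrier of 10.9 kcal/mol in electronic energy above the separated molecules at ωB97X-D/def2-SVP//B3LYP-D3(BJ)/def2-SVP in the gas phase, beside a -47.1 kcal/mol reaction energy in electronic energy between the separate, relaxed molecules of the two sides at ωB97X-D/def2-SVP//B3LYP-D3(BJ)/def2-SVP in the gas phase. Set against B3LYP-D3(BJ)/def2-SVP, ωB97X-D/def2-SVP//B3LYP-D3(BJ)/def2-SVP raises the barrier, counted from the separated molecules, by 4.1 kcal/mol; both barriers are in electronic energy in the gas phase.

One more single point pairs that second functional with another basis set. The calculation then returns a barrier of 12.2 kcal/mol in electronic energy above the separated molecules at ωB97X-D/6-311+G(d,p)//B3LYP-D3(BJ)/def2-SVP in the gas phase, beside a -45.2 kcal/mol reaction energy in electronic energy between the separate, relaxed molecules of the two sides at ωB97X-D/6-311+G(d,p)//B3LYP-D3(BJ)/def2-SVP in the gas phase. Set against B3LYP-D3(BJ)/def2-SVP, ωB97X-D/6-311+G(d,p)//B3LYP-D3(BJ)/def2-SVP raises the barrier, counted from the separated molecules, by 5.4 kcal/mol; both barriers are in electronic energy in the gas phase.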